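Bonds to make and break in `C[C@H:5]1CC[O:1][C@H:7]1C>>C[CH2:5]CC[O+:1]=[C-:7]C`: C5-H7 forms, C7-H7 breaks, C5-C7 breaks. Its class: steps of two public data sets, computed anew, in which bonds between the same elements form, break and change their order in the same pattern.

The reactant, `C[C@@H:7]1[O:1]CC[C@@H:5]1C`, is a tetrahydrofuran with two methyl groups: a saturated five-membered ring holding one oxygen. Going round the ring from the oxygen: O1, C7, C5, then two methylene carbons that lead back to O1. C7 is the ring carbon bonded to the oxygen, and it carries O1, C5, a methyl group and H7. C5 carries C7, a ring methylene, a methyl group and one hydrogen of its own, which plays no part in the bond changes. Both C5 and C7 are drawn with defined stereochemistry, and no atom of the reactant has a formal charge.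

Note for later: H7 starts on C7 and ends on C5, so it changes places between the same two carbons whose mutual bond is lost. C5-C7 is a ring bond, so the ring opens here.

The product, `C[C-:7]=[O+:1]CC[CH2:5]C`, is an open chain with no ring left. C5 now bears two hydrogens and is a methylene inside a straight four-carbon chain hanging from O1. O1-C7 rises to a double bond. O1 bears a formal positive charge and C7 a formal negative charge, and C7 has no hydrogen left, just its methyl group and O1. Each methyl group stays on its carbon.

At the saddle point three of the four named atoms form a ring, and a bond that changes lies outside it.

Barriers from the minimum at the reactant end of the path, in electronic energy, in the gas phase, on geometries optimised at B3LYP-D3(BJ)/def2-SVP. This step's barrier reads 85.7 kcal/mol at B3LYP/def2-SVP and 85.4 kcal/mol at B3LYP-D3(BJ)/def2-SVP, a move by -0.3 kcal/mol. Of its class 223 steps are computed alike: for them that move has a median of -0.3 kcal/mol, and eight of ten lie between -0.6 kcal/mol and +0.2 kcal/mol: this step lies inside that span. The class's median move, -0.3 kcal/mol, is small: what counts on a next step of this class computed alike is the allowance: the barrier at B3LYP/def2-SVP with the median added came within 0.5 kcal/mol of the barrier at B3LYP-D3(BJ)/def2-SVP in eight of ten or more of these steps. For this step too the sum came within the allowance: 85.4 kcal/mol, 0.0 kcal/mol from its barrier at B3LYP-D3(BJ)/def2-SVP; with nothing added the two barriers lie 0.3 kcal/mol apart; this step is itself among the 223 steps counted.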